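Reading the groups off the drawing first: `C/[C:7](=[N:2]\c1ccccc1Cl)[O:6][c:8]1ccccc1>>C[C:7]([N:2](c1ccccc1Cl)[c:8]1ccccc1)=[O:6]`. As drawn, from left to right, this step is a Chapman rearrangement.

In the reactant, C7 carries a methyl group, a single bond to O6 and a double bond to N2; the whole unit is an aryl imidate. O6 is a bridge between C7 and C8, and C8 is the ipso carbon of a phenyl ring with no substituent. N2 carries one group besides C7: a phenyl ring with a chlorine on an ortho carbon. The chlorine therefore sits on the ring attached to N2, and the ring attached to O6 has none. Neither N2 nor O6 bears a hydrogen in either structure. The methyl group, the chlorine and the ring carbon bonded to N2 are unlabelled, and none of them is among the atoms whose bonds change.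

The reacting atoms are four, and as drawn they make a chain: N2, C7, O6, C8, with N2 and C8 at its two ends. C8-O6 breaks, taking the phenyl ring off the oxygen. C8-N2 forms, joining the two ends of the chain, and the ipso carbon now bears nitrogen in place of oxygen. O6-C7 rises to a double bond and C7-N2 drops to a single bond. Nothing leaves and nothing joins, so reactant and product are isomers. New in the product is the tertiary amide: O6 is a carbonyl oxygen on C7, and N2 bears C7 and two aryl rings, the phenyl ring through C8 and the ortho-chlorophenyl ring.

Barriers from the reactant at its lowest located minimum, in electronic energy, in the gas phase, on geometries optimised at B3LYP-D3(BJ)/def2-SVP. Between B3LYP-D3(BJ)/def2-SVP and ωB97M-V/def2-TZVP this step's barrier moves by +1.5 kcal/mol: from 42.8 kcal/mol to 44.3 kcal/mol. The 117 steps of its class computed alike show +0.3 kcal/mol in the median for that change, eight of ten between -0.8 kcal/mol and +1.3 kcal/mol: this step lies over the upper end of that span. Between B3LYP-D3(BJ)/def2-SVP and ωB97M-V/def2-TZVP the class's median move is small, +0.3 kcal/mol: on a next step of this class computed alike it is the allowance that counts: 1.1 kcal/mol around the barrier at B3LYP-D3(BJ)/def2-SVP with the median added, as in eight of ten or more of these steps. For this step the sum is 43.1 kcal/mol and the barrier at ωB97M-V/def2-TZVP 44.3 kcal/mol: 1.2 kcal/mol apart, outside the allowance; without the median added the miss is 1.5 kcal/mol; this step is one of the 117 steps counted.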